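In `C[C:2](O)([CH3:7])[CH2:9][O:6]O`, C2 carries a hydroxyl group, the methyl group C7 and a second methyl group, and it is bonded to the methylene carbon C9. C9 bears the hydroperoxy group through O6, so the two groups that take part stand on neighbouring carbons. The step as drawn is `C[C:2](O)([CH3:7])[CH2:9][O:6]O>>C[C@@:2](O)([O:6]O)[CH2:9][CH3:7]`. Here C7 passes from C2 to C9 while O6 passes from C9 to C2: C9-C7 and C2-O6 form, C2-C7 and C9-O6 break, and the reacting atoms make up a ring of four atoms at the transition state. C2 keeps its hydroxyl group and its other methyl group, and C9 becomes the methylene carbon of an ethyl group.

From these structures the forecaster expected a costly exchange. A methyl group bridging C2 and C9 should have electron-deficient carbon at both ends. The forecaster reasoned that the hydroxyl group on C2 and the bridging oxygen would help without removing that cost. Oxygen was thought to bridge more easily than carbon. The forecaster concluded that C2-O6 would be well advanced before the methyl group had moved far. It reasoned that C2-C7 would therefore change before C9-C7. Reactant and product should be of comparable stability. The forecaster therefore expected a central transition state. The forecaster pictured a path in two stages through one transition state: the oxygen crossing and then the methyl group completing its move.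

Energies are given in electronic energy at B3LYP-D3(BJ)/def2-SVP in the gas phase, unless something else is named, and a barrier is counted from the minimum at the reactant end of the path. For the bonds, the charges are IAO charges and the bond orders are of Wiberg's kind, in the IAO basis. The pair to watch at the start of the stretch is C2-C7 and C9-O6, the two bonds that break. At these atoms, 3% into the stretch of the path in which the bonds change, the electronic energy at B3LYP-D3(BJ)/def2-SVP in the gas phase stands at 31.4 kcal/mol above the minimum at the reactant end of the path; C9-C7 is 2.38 Å long (bond order 0.03), C2-O6 is 2.48 Å long (0.02), C2-C7 is 1.87 Å long (0.86), C9-O6 is 1.55 Å long (0.88).

Where does the transition state lie? The transition state comes at 38% of the stretch of the path in which the bonds change. How far have the bonds changed there? The blind forecast that the transition state would be central holds: the four forming and breaking bonds have made 49% of their change in bond order at the transition state, on average: by that measure (under 40% early, over 60% late) it is central; where it lies on the way, in per cent of the stretch, is another measure.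

How high does the energy stand at this point? The calculation finds a barrier of 90.5 kcal/mol in electronic energy above the minimum at the reactant end of the path at ωB97M-V/def2-TZVP//B3LYP-D3(BJ)/def2-SVP in the gas phase. The path itself shows a barrier of 87.6 kcal/mol in electronic energy above the minimum at the reactant end of the path at B3LYP-D3(BJ)/def2-SVP in the gas phase. The blind forecast of 62.0 kcal/mol for the barrier in electronic energy above the minimum at the reactant end of the path at B3LYP-D3(BJ)/def2-SVP in the gas phase came out 25.6 kcal/mol too low.

Do the two bonds at C2 change together or one after the other? Along the path C2-O6 lags behind C2-C7. In numbers, C2-C7 reaches half of its change at 29% of the stretch of the path in which the bonds change, and C2-O6 reaches half of its change at 64% of that stretch. The forecast that C2-O6 would be well advanced before the methyl group had moved far does not hold. For the pair C2-C7 and C9-C7, the blind forecast that C2-C7 would change before C9-C7 along the path stays open: the calculation does not settle it. The forecast that the path would run in two stages does not hold: the path runs in one stage.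

The forming bonds C9-C7 and C2-O6 come into view next. At these atoms, 97% into the stretch of the path in which the bonds change, the electronic energy at B3LYP-D3(BJ)/def2-SVP in the gas phase stands at 19.4 kcal/mol above the minimum at the reactant end of the path; C9-C7 is 1.52 Å long (bond order 1.01), C2-O6 is 1.80 Å long (0.69), C2-C7 is 2.51 Å long (0.01), C9-O6 is 2.39 Å long (0.01). At 97% of that stretch the path is not yet at its end: the energy there lies 28.6 kcal/mol above the minimum at the product end of the path. The calculation gives a -9.2 kcal/mol reaction energy in electronic energy between the minima at the two ends of the path at B3LYP-D3(BJ)/def2-SVP in the gas phase. At this level the product lies further below the reactant than the forecast of comparable stability suggested.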